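The forecaster thought first of the ring: in `O=c1o[cH:2][cH:1][cH:9][cH:4]1.CS[CH:3]=[CH2:8]>>CS[C@H:3]1[C@H:2]2OC(=O)[C@H:4]([CH:9]=[CH:1]2)[CH2:8]1` the six-membered lactone would have to give up its conjugation. The step drawn here, read from left to right, is a Diels-Alder reaction of a 2-pyrone with an alkene. Partner A is `O=c1[cH:4][cH:9][cH:1][cH:2]o1`, which bears C1, C2, C4 and C9, and partner B is `[CH2:8]=[CH:3]SC`, which bears C3 and C8.

Reading the drawing, the chain of C2, C1, C9 and C4 lies in the ring of partner A, with C2 bonded to the ring oxygen and C4 bonded to the carbonyl carbon. Partner B carries its methylthio group on C3, and C8 is its methylene end. Two bonds form, C4-C8 and C2-C3, and C9-C1 rises to a double bond in the product, while C3-C8, C1-C2 and C4-C9 drop to single bonds.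

The forecaster reasoned that the sulfur on C3 would push electron density onto C8. That should make C8 the nucleophilic end of partner B. The forecaster mistakenly judged C4 the electron-poor end of partner A for its place beside the carbonyl, a group that in fact makes the far end, C2, the electron-poor one. The forecaster also wrongly judged C2 comparatively rich in electrons for its bond to the ring oxygen, whose lone pair in fact enriches C1 and C4. On those premises, the best pairing should be C8 with C4, and the pairing of C2 with C3 should trail it. The forecaster expected a short C4-C8 at the saddle point and a noticeably longer C2-C3. The forecaster argued that the lost ring conjugation should lift the barrier above that of a simple diene, while the supposedly good polar match and the strong donor should bring it back down. The forecaster concluded that a geometry with one bond partly made and the other still long would be central.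

Now the calculation, starting with the two separate molecules and their frontier orbitals. It places the HOMO of partner B at -5.9 eV at B3LYP-D3(BJ)/def2-SVP and the LUMO of partner A at -1.9 eV at B3LYP-D3(BJ)/def2-SVP, and beside them the HOMO of partner A at -6.7 eV at B3LYP-D3(BJ)/def2-SVP and the LUMO of partner B at 0.3 eV at B3LYP-D3(BJ)/def2-SVP. The gap from the HOMO of partner B to the LUMO of partner A at B3LYP-D3(BJ)/def2-SVP, 4.0 eV, is smaller than the gap from the HOMO of partner A to the LUMO of partner B at B3LYP-D3(BJ)/def2-SVP, 7.0 eV.

The next place to look is the saddle point, which carries a single imaginary frequency of 530i cm-1. The optimised structure there has a C4-C8 distance of 2.15 Å at the transition state. The forecast of 2.12 Å for C4-C8 was 0.03 Å too short, which counts as a hit. The other new bond comes in at a C2-C3 distance of 2.20 Å. The forecast of 2.55 Å for C2-C3 was 0.35 Å too long. For comparison, the finished bicycle has a C4-C8 distance of 1.56 Å at the product end of the path and a C2-C3 distance of 1.55 Å.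

Bond orders are Wiberg bond orders in the IAO basis and charges are IAO charges, at B3LYP-D3(BJ)/def2-SVP. With that settled, how far have the two new bonds come? The saddle point has a bond order of 0.43 for C4-C8 at the transition state and a bond order of 0.39 for C2-C3. C4-C8 stands at 45% of its change in bond order, and C2-C3 stands at 40% of its change in bond order. The two forming bonds have made 42% of their change in bond order on average. The blind forecast that the transition state would be central holds: the saddle point is central.

The motion over the saddle point adds its own detail: C4-C8 makes up 43% of the stretching of the two forming bonds in the imaginary mode, and C2-C3 makes up 57% of the stretching of the two forming bonds in the imaginary mode. The computed path also gives a synchronicity of 0.95 at the transition state. Along the path C4-C8 and C2-C3 change together. Charge moves between the molecules as well: partner B has given up 0.06 e of charge at the transition state, and partner A has taken up 0.06 e of charge at the transition state. Inside the ring of partner A, the saddle point has a bond order of 1.50 for C9-C1 at the transition state and a bond order of 1.32 for C4-C9.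

That leaves the energies. The setting, unless another is named: electronic energy with zero-point energy, ωB97M-V/def2-TZVP//B3LYP-D3(BJ)/def2-SVP, the gas phase, with a barrier measured from the complex of the two partners. The whole step carries a -17.8 kcal/mol reaction energy at ωB97M-V/def2-TZVP//B3LYP-D3(BJ)/def2-SVP in the gas phase, in electronic energy with zero-point energy, between the minima at the two ends of the path. How high is the climb to the saddle point? One set of structures, the saddle point and the minima on both sides as optimised at B3LYP-D3(BJ)/def2-SVP, gives a barrier in electronic energy with zero-point energy above the complex of the two partners in the gas phase of 27.7 kcal/mol at B3LYP-D3(BJ)/def2-SVP, 26.8 kcal/mol at B3LYP-D3(BJ)/6-31G(d), 29.8 kcal/mol at B3LYP-D3(BJ)/def2-TZVP, 29.9 kcal/mol at M06-2X/def2-TZVP and 30.2 kcal/mol at ωB97M-V/def2-TZVP. The blind forecast of 23.0 kcal/mol for the barrier in electronic energy with zero-point energy above the complex of the two partners at ωB97M-V/def2-TZVP//B3LYP-D3(BJ)/def2-SVP in the gas phase was 7.2 kcal/mol too low.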